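Exam question: follow the step `CC(=O)[C@@H]1[C@@H](Cl)[C@H:2]2[C:7](=O)[O:5][C@@H:6]1[CH:9]=[CH:3]2>>O=[C:7]=[O:5].CC(=O)[C@@H]1[C@@H](Cl)[CH:2]=[CH:3][CH:9]=[CH:6]1` along its path, state which bonds change and in what sequence, and say how high its barrier lies.

The answer starts from the reactant as drawn. C2 carries the carbonyl carbon C7 and stands next to the ring carbon that bears the chlorine. C6 carries the oxygen O5 and stands next to the ring carbon that bears the acetyl group. A bridge runs from C2 through C7 and O5 to C6. The ring double bond lies between C3 and C9, with C3 bonded to C2 and C9 bonded to C6. As drawn, C2-C7 and C6-O5 break. C2-C3 and C9-C6 each rise to a double bond, O5-C7 rises to a double bond, and C3-C9 drops to a single bond.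

As drawn, from left to right, this step is a retro-Diels-Alder loss of carbon dioxide from the bicyclic adduct of a 2-pyrone and an alkene.

From the structures one would expect the electrons of the two breaking bonds to flow around a closed array of atoms. The forecaster reasoned that one concerted transition state would result, with no intermediate. It argued that the two bonds were of different kinds and should not break in step. Stretching C6-O5 should let charge build on O5. The adjacent carbonyl should share that charge. C6 should gain allylic character from the C9-C3 double bond. The cleavage of C2-C7 was thought to be less assisted by polarity. The forecaster concluded that C6-O5 would change before C2-C7. It judged the step moderately exothermic. That should put the transition state near the middle of the path. It guessed a figure for the barrier as well.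

The setting, unless another is named: electronic energy, B3LYP-D3(BJ)/def2-SVP, the gas phase, with a barrier measured from the minimum at the reactant end of the path. By bond order is meant the Wiberg bond order in the IAO basis, by charge the IAO charge.

The bonds to watch are C6-O5 and C2-C7: at 5% of the stretch of the path in which the bonds change, the electronic energy at B3LYP-D3(BJ)/def2-SVP in the gas phase is 10.5 kcal/mol above the minimum at the reactant end of the path, with C2-C7 at 1.53 Å (bond order 0.91), C6-O5 at 1.65 Å (0.81).

Where does the transition state lie? The transition state comes at 51% of the stretch of the path in which the bonds change. As to its character, the blind forecast that the transition state would be central holds: at the transition state the two breaking bonds stand, on average, at 52% of their change in bond order; under 40% counts as early and over 60% as late, so it is central; the per cent of the stretch measures something else, the place on the way.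

How high is the climb to it? The calculation arrives at a barrier that comes to 39.0 kcal/mol above the minimum at the reactant end of the path, in electronic energy at ωB97M-V/def2-TZVP//B3LYP-D3(BJ)/def2-SVP in the gas phase. For the path itself it has a barrier that comes to 31.7 kcal/mol above the minimum at the reactant end of the path, in electronic energy at B3LYP-D3(BJ)/def2-SVP in the gas phase. The blind forecast of 32.0 kcal/mol for the barrier in electronic energy above the minimum at the reactant end of the path at B3LYP-D3(BJ)/def2-SVP in the gas phase was 0.3 kcal/mol too high, which counts as a hit.

Do C6-O5 and C2-C7 change together or one after the other? C6-O5 reaches half of its change at 39% of the stretch of the path in which the bonds change, and C2-C7 reaches half of its change at 59% of that stretch. C6-O5 is further along than C2-C7 at the transition state. In the matter of sequence, the blind forecast that C6-O5 would change before C2-C7 along the path holds: along the path C2-C7 lags behind C6-O5. The forecast that the path would run in one stage holds: the path runs in one stage.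

Then C2-C7 and C6-O5 come into view again: at 96% of the stretch of the path in which the bonds change, the electronic energy at B3LYP-D3(BJ)/def2-SVP in the gas phase is 10.7 kcal/mol above the minimum at the reactant end of the path, with C2-C7 at 2.34 Å (bond order 0.09), C6-O5 at 2.45 Å (0.03). The point at 96% of that stretch is not the path's end: its energy stands 20.8 kcal/mol above the minimum at the product end of the path. The step has a -10.1 kcal/mol reaction energy between the minima at the two ends of the path, in electronic energy at B3LYP-D3(BJ)/def2-SVP in the gas phase.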